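In `CN(C)[C:8]([O:7][CH2:5]/[CH:2]=[CH:1]/C)=[S:6]>>CN(C)[C:8](=[O:7])[S:6][C@@H:1](C)[CH:2]=[CH2:5]`, the new bond S6-C1 has to be made and the bond O7-C5 has to be broken. As drawn, from left to right, this step is a [3,3] rearrangement of an O-allylic thiono compound to the S-allylic thiolo compound, drawn as one step.

Reading the drawing atom by atom, S6 stands on the left doubly bonded to C8, and on the right it is bonded to both C8 and C1. O7 stands on the left between C8 and the methylene carbon C5, and on the right it is bonded to C8 alone. The drawing therefore asks for more than the two bonds named: S6-C8 drops to a single bond and C8-O7 rises to a double bond. Along the carbon chain, C2-C1 drops to a single bond and C5-C2 rises to a double bond. The methyl group stays on C1, and the dimethylamino group stays on C8.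

The saddle point between the two structures and the minima on both sides were optimised at B3LYP-D3(BJ)/def2-SVP. At that saddle point the reacting atoms form a ring of six atoms, in a chair. Every other level named below is a single point on those geometries.

How high is the barrier at each level? What reaction energy does each level give? And by how much does each barrier differ from the one at the level of the optimisation?

Here energies are given in electronic energy at B3LYP-D3(BJ)/def2-SVP in the gas phase and a barrier is counted from the reactant at its lowest located minimum, unless something else is named. On the geometries optimised at B3LYP-D3(BJ)/def2-SVP, the saddle point's and those of the minima on both sides, the barrier in electronic energy above the reactant at its lowest located minimum in the gas phase comes to 26.5 kcal/mol at B3LYP-D3(BJ)/def2-SVP, 32.4 kcal/mol at M06-2X/6-311+G(d,p), 33.2 kcal/mol at M06-2X/def2-TZVP, 31.8 kcal/mol at ωB97M-V/def2-TZVP, 33.2 kcal/mol at ωB97X-D/def2-SVP and 31.9 kcal/mol at ωB97X-D/def2-TZVP.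

Now the other end of the path, the product set against the reactant. The step as a whole comes out with a reaction energy that comes to -9.5 kcal/mol in electronic energy between the reactant and the product, each at its lowest located minimum at B3LYP-D3(BJ)/def2-SVP in the gas phase. Next, in the same order of levels, stands a reaction energy that comes to -9.6 kcal/mol in electronic energy between the reactant and the product, each at its lowest located minimum at M06-2X/6-311+G(d,p)//B3LYP-D3(BJ)/def2-SVP in the gas phase. Then comes a reaction energy that comes to -9.5 kcal/mol in electronic energy between the reactant and the product, each at its lowest located minimum at M06-2X/def2-TZVP//B3LYP-D3(BJ)/def2-SVP in the gas phase. The following single point has a reaction energy that comes to -11.1 kcal/mol in electronic energy between the reactant and the product, each at its lowest located minimum at ωB97M-V/def2-TZVP//B3LYP-D3(BJ)/def2-SVP in the gas phase. Another shows a reaction energy that comes to -8.9 kcal/mol in electronic energy between the reactant and the product, each at its lowest located minimum at ωB97X-D/def2-SVP//B3LYP-D3(BJ)/def2-SVP in the gas phase. The remaining one has a reaction energy that comes to -11.2 kcal/mol in electronic energy between the reactant and the product, each at its lowest located minimum at ωB97X-D/def2-TZVP//B3LYP-D3(BJ)/def2-SVP in the gas phase.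

The shifts in the barrier remain, taken against the level of the optimisation and in the same order of levels. For the first single point, in electronic energy in the gas phase, the change from B3LYP-D3(BJ)/def2-SVP to M06-2X/6-311+G(d,p)//B3LYP-D3(BJ)/def2-SVP raises the barrier, counted from the reactant at its lowest located minimum, by 5.9 kcal/mol. For the second, in electronic energy in the gas phase, the change from B3LYP-D3(BJ)/def2-SVP to M06-2X/def2-TZVP//B3LYP-D3(BJ)/def2-SVP raises the barrier, counted from the reactant at its lowest located minimum, by 6.7 kcal/mol. For the third, in electronic energy in the gas phase, the change from B3LYP-D3(BJ)/def2-SVP to ωB97M-V/def2-TZVP//B3LYP-D3(BJ)/def2-SVP raises the barrier, counted from the reactant at its lowest located minimum, by 5.3 kcal/mol. For the fourth, in electronic energy in the gas phase, the change from B3LYP-D3(BJ)/def2-SVP to ωB97X-D/def2-SVP//B3LYP-D3(BJ)/def2-SVP raises the barrier, counted from the reactant at its lowest located minimum, by 6.7 kcal/mol. For the fifth, in electronic energy in the gas phase, the change from B3LYP-D3(BJ)/def2-SVP to ωB97X-D/def2-TZVP//B3LYP-D3(BJ)/def2-SVP raises the barrier, counted from the reactant at its lowest located minimum, by 5.4 kcal/mol.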